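`CC(C)(N)[N+:8](C)([O-:9])[CH2:1]C`

Two bonds are at issue in this rearrangement: C1-O9 forms and C1-N8 breaks. The starting compound, `CC(C)(N)[N+:8](C)([O-:9])[CH2:1]C`, carries a formally positive nitrogen, N8, with four substituents. These are the formally negative oxygen O9, a methyl group, the methylene carbon C1 of an ethyl group, and a quaternary carbon that itself bears two methyl groups and an amino group. In the product, `CC(C)(N)[N:8](C)[O:9][CH2:1]C`, the ethyl group is attached through C1 to O9, N8 is neutral with three substituents, and the nitrogen-oxygen bond is still in place. Written out, the change is `CC(C)(N)[N+:8](C)([O-:9])[CH2:1]C>>CC(C)(N)[N:8](C)[O:9][CH2:1]C`. O9 and C1 are both bonded to N8 at the start, so the migrating carbon passes from one atom to its direct neighbour, and the three labelled atoms are the only ones whose connectivity is altered.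

The drawn structures leave several matters open. Does the transfer of C1 pass through an intermediate, or is there a single climb? Where on the path does the transition state lie? How far has each of the two bonds changed at given points on the way? And how high is the barrier?

Two conventions are needed to take these up. On energies, barriers are counted from the minimum at the reactant end of the path; unless something else is named they are given in electronic energy, in the gas phase, at B3LYP-D3(BJ)/def2-SVP. On bonding, by bond order is meant the Wiberg bond order in the IAO basis.

As to the overall form of the profile, the path runs in one stage. The quantities to watch are then the distances from C1 to its two partners, the bond orders that go with them, and the energy at the same geometry. On the reactant side of the summit, 26% into the stretch of the path in which the bonds change, the electronic energy at B3LYP-D3(BJ)/def2-SVP in the gas phase stands at 54.1 kcal/mol above the minimum at the reactant end of the path; C1-O9 is 1.95 Å long (bond order 0.23), C1-N8 is 1.81 Å long (0.61).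

The next matter is the location of the summit itself. In the computed profile, the transition state lies at 39% of the stretch of the path in which the bonds change, and judged by how far the bond changes have come, the transition state is central. The progress of each bond can be placed on the same scale: C1-N8 is half changed at 38% of the stretch of the path in which the bonds change, while C1-O9 is half changed at 47% of that stretch. What these positions show is limited to the values themselves, and nothing further about the sequence of the two events is claimed in this discussion.

Beyond the summit, attention turns to what remains of the contact between C1 and N8 and to how closely C1 now sits to O9. Near the product end of the stretch, 92% into the stretch of the path in which the bonds change, the electronic energy at B3LYP-D3(BJ)/def2-SVP in the gas phase stands at 28.5 kcal/mol above the minimum at the reactant end of the path; C1-O9 is 1.65 Å long (bond order 0.87), C1-N8 is 2.05 Å long (0.05).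

There remains the height of the summit. The path's own profile yields a barrier in electronic energy above the minimum at the reactant end of the path at B3LYP-D3(BJ)/def2-SVP in the gas phase that comes to 56.4 kcal/mol. A single-point evaluation on the same geometries gives a barrier in electronic energy above the minimum at the reactant end of the path at ωB97M-V/def2-TZVP//B3LYP-D3(BJ)/def2-SVP in the gas phase that comes to 57.7 kcal/mol.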